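Start with me at the reactant end of the path, where every bond is still as drawn. One partner is the azide `C[N:4]=[N+:9]=[N-:7]`, a chain of three nitrogen atoms in which N4 carries a methyl group, N9 sits in the middle with a formal positive charge, and N7 is the terminal atom with a formal negative charge. The other partner is the alkyne `CC[C:8]#[C:3]C(=O)OC`, whose triple bond joins C8, the carbon that bears the ethyl group, to C3, the carbon that bears the ester group. The product is `CC[c:8]1[n:4](C)[n:9][n:7][c:3]1C(=O)OC`.

What has to happen between these drawings? Read the labels. N4-C8 forms, and N7-C3 forms. With those two links in place, the atoms N4, N9, N7, C3 and C8 make up a ring of five atoms. You are looking at a ring closure between two separate molecules. At the transition state the reacting atoms likewise form a ring of five atoms.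

That leaves you with three questions. How do the two new bonds change along the path? Where on that path does the transition state lie? And how high is the climb?

Two conventions come next. Throughout, charges are IAO charges and bond orders are Wiberg bond orders in the IAO basis. For the energies, energies are given in electronic energy at B3LYP-D3(BJ)/def2-SVP in the gas phase, unless something else is named, and a barrier is counted from the complex of the two partners.

Now walk along the path and keep your eye on the two gaps between nitrogen and carbon. What do they look like at the start of the stretch? In the calculation, at 2% of the stretch of the path in which the bonds change the electronic energy at B3LYP-D3(BJ)/def2-SVP in the gas phase is 15.3 kcal/mol above the complex of the two partners, with N4-C8 at 2.42 Å (bond order 0.09), N7-C3 at 2.61 Å (0.05).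

Next, where is the top? According to the computed path, the transition state comes at 32% of the stretch of the path in which the bonds change. And how is that position to be judged? Here judged by how far the bond changes have come, the transition state is early. Is one of the two new bonds further along there? The bond orders say that at the transition state, N4-C8 and N7-C3 are about equally far along. As for the course of the whole change, along the path the bonds change in one stage.

How high is that top? The path's own level yields a 21.4 kcal/mol barrier in electronic energy above the complex of the two partners at B3LYP-D3(BJ)/def2-SVP in the gas phase. Single-point energies on the same geometries yield a 23.3 kcal/mol barrier in electronic energy above the complex of the two partners at ωB97M-V/def2-TZVP//B3LYP-D3(BJ)/def2-SVP in the gas phase.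

Now go past the top and look again at the same two contacts, this time on the product side. What are their lengths and bond orders there, and where does the energy stand? On the computed path, at 75% of the stretch of the path in which the bonds change the electronic energy at B3LYP-D3(BJ)/def2-SVP in the gas phase is 11.9 kcal/mol below the complex of the two partners, with N4-C8 at 1.65 Å (bond order 0.91), N7-C3 at 1.72 Å (0.90).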